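I start with the drawing. The phenyl reactant is `CS[C:1]1=[CH:9][C@@H:2]2[C:5](=O)[O:10][C@H:11]1[CH:3]=[C:7]2c1ccccc1`. C5 is a carbonyl carbon, bonded to C2 and to the ring oxygen O10. O10 is bonded to C11. A methylthio group sits on C1, next to C11. A phenyl group sits on C7, next to C2.

Now the reaction as drawn: `CS[C:1]1=[CH:9][C@@H:2]2[C:5](=O)[O:10][C@H:11]1[CH:3]=[C:7]2c1ccccc1>>O=[C:5]=[O:10].CS[c:1]1[cH:11][cH:3][c:7](-c2ccccc2)[cH:2][cH:9]1`. Two bonds break, C2-C5 and C11-O10. Carbon dioxide leaves. The ring left behind has six carbons and carries both groups.

The one change comes next. The partner `CS[C:1]1=[CH:9][C@@H:2]2[C:5](=O)[O:10][C@H:11]1[CH:3]=[C:7]2C(F)(F)F` has a trifluoromethyl group on C7 where the other has phenyl. C7 is neither end of a breaking bond. The change stands next to C2, an atom at one end of a breaking bond.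

I turn to the forecaster's reasoning from the structures. The forecaster reasoned that the group on C7 could act only indirectly. The forecaster reasoned that a stretching C2-C5 would push electron density along C2, C3 and C7. The forecaster mistakenly thought that the group on C7 would have to take up that density, which in this allyl unit would gather on the ends, C2 and C3, not on the middle carbon C7. On that premise a phenyl group should spread it by conjugation, though from C7 it cannot. The forecaster reasoned that phenyl would also communicate directly with the forming ring. A trifluoromethyl group should help through induction alone. The forecaster expected the phenyl member to have the lower barrier. It expected the gap to stay small, since both groups would stabilise the transition state.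

Now the barriers. The level is ωB97M-V/def2-TZVP//B3LYP-D3(BJ)/def2-SVP in the gas phase and the energies are given in electronic energy, unless something else is named; a barrier is counted from the reactant at its lowest located minimum. The blind forecast that the phenyl member would have the lower barrier holds: the barrier in electronic energy above the reactant at its lowest located minimum at ωB97M-V/def2-TZVP//B3LYP-D3(BJ)/def2-SVP in the gas phase for the phenyl member, 19.4 kcal/mol, is lower than that for the trifluoromethyl member, 23.1 kcal/mol. The barrier in electronic energy above the reactant at its lowest located minimum at ωB97M-V/def2-TZVP//B3LYP-D3(BJ)/def2-SVP in the gas phase of the phenyl member lies 3.7 kcal/mol below that of the trifluoromethyl member. On the width of the gap, the blind forecast of 1.5 kcal/mol for the gap by which the phenyl member would lie below the other, both barriers taken in electronic energy above the reactant at its lowest located minimum at ωB97M-V/def2-TZVP//B3LYP-D3(BJ)/def2-SVP in the gas phase, came out 2.2 kcal/mol too small.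

I go to the two transition states. The changed group stands on C7, and C7 is bonded to C2. The bond to ask about now is C2-C5. By bond order is meant the Wiberg bond order in the IAO basis, by charge the IAO charge, at B3LYP-D3(BJ)/def2-SVP. The share of its change in bond order that C2-C5 has made at the transition state of the phenyl member, 25%, is smaller than that at the transition state of the trifluoromethyl member, 31%.

Then I take each member on its own, with C11-O10 beside C2-C5. At the transition state of the phenyl member, C2-C5 is less advanced than C11-O10, and C11-O10 is further along than C2-C5 at the transition state of the trifluoromethyl member.

What about the second bond and the charges on the reacting atoms? The two members are about the same in the share of its change in bond order that C11-O10 has made, the charge on C2, the charge on C11, the charge on O10 and the charge on C5, all at the transition state.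

Where does the step end? The reaction energy in electronic energy between the separate, relaxed molecules of the two sides at ωB97M-V/def2-TZVP//B3LYP-D3(BJ)/def2-SVP in the gas phase for the trifluoromethyl member, -42.4 kcal/mol, and that for the phenyl member, -41.7 kcal/mol, are about the same.

One pair of barriers remains, from the method that gave the geometries. The barrier in electronic energy above the reactant at its lowest located minimum at B3LYP-D3(BJ)/def2-SVP in the gas phase for the trifluoromethyl member, 17.8 kcal/mol, is higher than that for the phenyl member, 14.6 kcal/mol.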